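`C/[CH:1]=[CH:6]/COC/[CH:4]=[C:9](\C(F)(F)F)[CH:3]=[CH2:2]`

Start with the drawing. C1 carries a methyl group and C6, the other alkene carbon, carries the tether: one methylene, the ether oxygen, a second methylene, ending on C4. C4 is joined by its double bond to C9, which bears the trifluoromethyl group, and C3 and C2 finish the chain as a vinyl end with C2 as the methylene end.

The whole step: `C/[CH:1]=[CH:6]/COC/[CH:4]=[C:9](\C(F)(F)F)[CH:3]=[CH2:2]>>C[C@H:1]1[CH2:2][CH:3]=[C:9](C(F)(F)F)[C@@H:4]2COC[C@@H:6]21`.

As drawn, from left to right, this step is an intramolecular Diels-Alder reaction.

Two bonds form, C2-C1 and C4-C6. C3-C9 rises to a double bond, while C2-C3, C9-C4 and C1-C6 each drop to a single bond. The product as drawn holds a six-membered ring of carbons fused to a five-membered ring with the oxygen in it. The transition state on this path is cis.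

What would one expect from these structures? The forecaster reasoned that an alkene with only alkyl groups would not be polarised and would bring no real electronic acceleration. It thought the trifluoromethyl group would make the diene unit a poorer partner for that alkene, but it reasoned that a group on an internal carbon would leave the approach open. The forecaster expected the short ether tether to help by holding the two reacting units near each other. Against that, the forecaster judged that the new bond at the methyl-bearing C1 would come at a cost. From that balance the forecaster inferred a figure for the barrier. For the product, the forecaster reasoned that trading two carbon-carbon pi bonds for two sigma bonds would be downhill, but it expected part of that gain to be spent on the cis-fused skeleton and on eclipsing around the new ring.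

Now the energies. Here the level is ωB97M-V/def2-TZVP//B3LYP-D3(BJ)/def2-SVP in the gas phase, energies are told in electronic energy and a barrier is measured from the reactant at its lowest located minimum, save where something else is named.

The climb to the saddle point comes out as a barrier of 25.4 kcal/mol above the reactant at its lowest located minimum, in electronic energy at ωB97M-V/def2-TZVP//B3LYP-D3(BJ)/def2-SVP in the gas phase.

The blind forecast of 25.0 kcal/mol for the barrier in electronic energy above the reactant at its lowest located minimum at ωB97M-V/def2-TZVP//B3LYP-D3(BJ)/def2-SVP in the gas phase turned out 0.4 kcal/mol too low, which counts as a hit.

Next on the ladder of energy kinds comes a barrier of 26.4 kcal/mol above the reactant at its lowest located minimum, in electronic energy with zero-point energy at ωB97M-V/def2-TZVP//B3LYP-D3(BJ)/def2-SVP in the gas phase. Going from electronic energy to electronic energy with zero-point energy at B3LYP-D3(BJ)/def2-SVP in the gas phase moves the barrier, counted from the reactant at its lowest located minimum, by 1.0 kcal/mol: the two values count as about the same.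

Enthalpy is the following rung, with a barrier of 25.1 kcal/mol above the reactant at its lowest located minimum, in enthalpy at ωB97M-V/def2-TZVP//B3LYP-D3(BJ)/def2-SVP in the gas phase. Going from electronic energy to enthalpy at B3LYP-D3(BJ)/def2-SVP in the gas phase moves the barrier, counted from the reactant at its lowest located minimum, by 0.3 kcal/mol: the two values count as about the same.

The free energy of activation is the difference in free energy between the transition state and the reactant, the quantity that enters the rate in transition-state theory.

The harmonic treatment comes to a barrier of 28.9 kcal/mol above the reactant at its lowest located minimum, in free energy (harmonic, 1 atm) at ωB97M-V/def2-TZVP//B3LYP-D3(BJ)/def2-SVP in the gas phase. Going from electronic energy to free energy (harmonic, 1 atm) at B3LYP-D3(BJ)/def2-SVP in the gas phase raises the barrier, counted from the reactant at its lowest located minimum, by 3.5 kcal/mol. Its counterpart at the other standard state is a barrier of 28.9 kcal/mol above the reactant at its lowest located minimum, in free energy (harmonic, 1 M) at ωB97M-V/def2-TZVP//B3LYP-D3(BJ)/def2-SVP in the gas phase.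

Treating the low modes after Grimme gives a barrier of 28.0 kcal/mol above the reactant at its lowest located minimum, in free energy (low modes after Grimme, 1 atm) at ωB97M-V/def2-TZVP//B3LYP-D3(BJ)/def2-SVP in the gas phase. Going from electronic energy to free energy (low modes after Grimme, 1 atm) at B3LYP-D3(BJ)/def2-SVP in the gas phase raises the barrier, counted from the reactant at its lowest located minimum, by 2.6 kcal/mol. The other standard state then gives a barrier of 28.0 kcal/mol above the reactant at its lowest located minimum, in free energy (low modes after Grimme, 1 M) at ωB97M-V/def2-TZVP//B3LYP-D3(BJ)/def2-SVP in the gas phase.

Last question: where does the step lead?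

The path shows a -35.6 kcal/mol reaction energy between the minima at the two ends of the path, in electronic energy at B3LYP-D3(BJ)/def2-SVP in the gas phase.

The calculation finds a -39.7 kcal/mol reaction energy between the minima at the two ends of the path, in electronic energy at ωB97M-V/def2-TZVP//B3LYP-D3(BJ)/def2-SVP in the gas phase.

The step ends with a -45.4 kcal/mol reaction energy between the reactant and the product, each at its lowest located minimum, in electronic energy at ωB97M-V/def2-TZVP//B3LYP-D3(BJ)/def2-SVP in the gas phase.

As for the product, the blind forecast of -38.0 kcal/mol for the reaction energy in electronic energy between the reactant and the product, each at its lowest located minimum at ωB97M-V/def2-TZVP//B3LYP-D3(BJ)/def2-SVP in the gas phase turned out 7.4 kcal/mol too high.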